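`FC(F)[C:1]#[N+:9][S-:7].C/[N:8]=[CH:4]/CCC#N`

The bonds to make are C1-N8 and S7-C4, in the reaction `FC(F)[C:1]#[N+:9][S-:7].C/[N:8]=[CH:4]/CCC#N>>C[N:8]1[C:1](C(F)F)=[N:9][S:7][C@@H:4]1CCC#N`. Nothing is drawn breaking outright: N8-C4 drops to a single bond, and C1-N9 goes from triple to double as drawn. The product holds a five-membered ring. That reaction is the difluoromethyl member. The cyanomethyl member has `N#CC[C:1]#[N+:9][S-:7]` in place of `FC(F)[C:1]#[N+:9][S-:7]`, and the other partner, `C/N=C/CCC#N`, stays as it is. The one thing changed is the group on C1. That group hangs directly on C1, and C1 gains a bond in this step. As somebody who swaps such groups at will, I want to know what the swap does to the barrier, and what it does at C1 itself.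

Start with the barrier. Unless something else is named, an energy here is an electronic energy at ωB97M-V/def2-TZVP on geometries from B3LYP-D3(BJ)/def2-SVP in the gas phase and a barrier is counted from the separated molecules. In the calculation, going from the cyanomethyl member to the difluoromethyl member raises the barrier in electronic energy above the separated molecules at ωB97M-V/def2-TZVP//B3LYP-D3(BJ)/def2-SVP in the gas phase by 1.4 kcal/mol, from -2.3 kcal/mol to -0.9 kcal/mol.

Now the two transition states, side by side. Charges are IAO charges and bond orders are Wiberg bond orders in the IAO basis, at B3LYP-D3(BJ)/def2-SVP. As for the point on the path, the transition state is early in both members. The group stands on C1. The bond to ask about now is C1-N8, and then S7-C4. How far has each pair of new bonds got in each member, and what charge sits on S7, N8 and C4? In the computed structures, the two members are about the same in the mean share of their change in bond order that the two forming bonds have made, the charge on S7, the charge on N8 and the charge on C4, all at the transition state.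

That leaves C1, the atom that carries the group. At this atom, the charge on C1 at the transition state of the difluoromethyl member, 0.11 e, is more negative than that at the transition state of the cyanomethyl member, 0.16 e.

How evenly do the two new bonds grow in each member? For the optimised structures, the synchronicity at the transition state of the difluoromethyl member, 0.73, is smaller than that at the transition state of the cyanomethyl member, 0.79.

Where does each reaction end up once the ring is closed? Going on to the products, the reaction energy in electronic energy between the separate, relaxed molecules of the two sides at ωB97M-V/def2-TZVP//B3LYP-D3(BJ)/def2-SVP in the gas phase for the cyanomethyl member, -53.9 kcal/mol, is higher than that for the difluoromethyl member, -56.3 kcal/mol.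

Then the barrier once more, for comparison: the barrier in electronic energy above the separated molecules at B3LYP-D3(BJ)/def2-SVP in the gas phase for the difluoromethyl member, -5.4 kcal/mol, is higher than that for the cyanomethyl member, -6.8 kcal/mol.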